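We begin with the groups around the bonds that change, and with the step as drawn on the board: `COC(=O)[C:8]1=[C:6](C(F)(F)F)[C@H:2]2[CH:10]=[CH:9][C@@H:11]1[CH2:1][CH2:3]2>>COC(=O)[c:8]1[c:6](C(F)(F)F)[cH:2][cH:10][cH:9][cH:11]1.[CH2:1]=[CH2:3]`. On the left side, C2 and C11 are the two bridgehead carbons, and three two-carbon bridges run between them. One bridge is C6 and C8, joined by a double bond; C8 carries the ester group and C6 carries the trifluoromethyl group. A second bridge is C10 and C9, also joined by a double bond, with a hydrogen on each carbon. The third bridge is C3 and C1, two methylene carbons. So C2 stands next to the carbon with the trifluoromethyl group and C11 stands next to the carbon with the ester group, while the two bonds that break, C2-C3 and C11-C1, both run from a bridgehead into the methylene bridge.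

The step drawn here, read from left to right, is a retro-Diels-Alder loss of an alkene from a bicyclooctadiene to an arene.

On the right side, C1-C3 rises to a double bond and leaves as the small alkene. The six carbons C2, C6, C8, C11, C9 and C10 remain as the ring of the arene, still carrying both groups.

What do we want to know about this one saddle point? How high does it stand above the reactant, and how much does that number differ from one level to another? And what separates the two sides of the step? The saddle point and the minima on both sides were optimised at B3LYP-D3(BJ)/def2-SVP, and every other level here is a single point on those geometries. For the energies on the board, barriers are counted from the reactant at its lowest located minimum; unless something else is named they are given in electronic energy, in the gas phase, at B3LYP-D3(BJ)/def2-SVP.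

We take the differences ahead of the barriers themselves, going through the levels one functional after another and one basis set after another. In electronic energy in the gas phase, the change from B3LYP-D3(BJ)/def2-SVP to M06-2X/6-31G(d)//B3LYP-D3(BJ)/def2-SVP raises the barrier, counted from the reactant at its lowest located minimum, by 4.8 kcal/mol. Next on the board is M06-2X/def2-TZVP, and in electronic energy in the gas phase, the change from B3LYP-D3(BJ)/def2-SVP to M06-2X/def2-TZVP//B3LYP-D3(BJ)/def2-SVP raises the barrier, counted from the reactant at its lowest located minimum, by 3.0 kcal/mol. Then comes ωB97M-V/def2-TZVP, and in electronic energy in the gas phase, the change from B3LYP-D3(BJ)/def2-SVP to ωB97M-V/def2-TZVP//B3LYP-D3(BJ)/def2-SVP raises the barrier, counted from the reactant at its lowest located minimum, by 6.3 kcal/mol.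

Those are the differences. What are the barriers themselves, level by level? The barrier in electronic energy above the reactant at its lowest located minimum in the gas phase, always with the saddle point and the minima on both sides as optimised at B3LYP-D3(BJ)/def2-SVP, comes to 28.5 kcal/mol at B3LYP-D3(BJ)/def2-SVP, 33.3 kcal/mol at M06-2X/6-31G(d), 31.5 kcal/mol at M06-2X/def2-TZVP and 34.8 kcal/mol at ωB97M-V/def2-TZVP.

Now the two sides of the step, with the arene and the alkene apart from each other. We write down a reaction energy of 1.2 kcal/mol in electronic energy between the separate, relaxed molecules of the two sides at B3LYP-D3(BJ)/def2-SVP in the gas phase. Beside it stands a reaction energy of 5.9 kcal/mol in electronic energy between the separate, relaxed molecules of the two sides at M06-2X/6-31G(d)//B3LYP-D3(BJ)/def2-SVP in the gas phase. Then comes a reaction energy of 1.1 kcal/mol in electronic energy between the separate, relaxed molecules of the two sides at M06-2X/def2-TZVP//B3LYP-D3(BJ)/def2-SVP in the gas phase. The last entry on the board is a reaction energy of 4.5 kcal/mol in electronic energy between the separate, relaxed molecules of the two sides at ωB97M-V/def2-TZVP//B3LYP-D3(BJ)/def2-SVP in the gas phase.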